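The bonds to be made in `O=C1CC[N+:2](=[CH2:3])[N-:1]1.Fc1ccc(C[C:8]#[CH:7])cc1>>O=C1CC[N:2]2[CH2:3][C:8](Cc3ccc(F)cc3)=[CH:7][N:1]12` are C3-C8 and N1-C7; no bond is drawn as broken outright, and what gives way is one bond each of the double bond C3-N2 and the triple bond C8-C7. The step drawn here, read from left to right, is a 1,3-dipolar cycloaddition of an azomethine imine to an alkyne. The azomethine imine `[CH2:3]=[N+:2]1CCC(=O)[N-:1]1` is built on a five-membered ring, which runs from N1 to N2, through two methylene carbons to a carbonyl carbon, and back to N1. N1 carries the formal negative charge and is bonded to the carbonyl carbon and to N2. N2 carries the formal positive charge and bears, outside the ring, the methylene carbon C3 through a double bond. The two termini of the reacting unit are therefore C3 and N1, with N2 between them. The alkyne `[CH:7]#[C:8]Cc1ccc(F)cc1` is a terminal one: C7 bears a hydrogen, and C8 bears a methylene group that carries a para-fluorophenyl ring. As drawn, the methylene terminus C3 joins the substituted alkyne carbon C8, and the nitrogen terminus N1 joins the hydrogen-bearing carbon C7. C3-N2 drops to a single bond. In the product `O=C1CC[N:2]2[CH2:3][C:8](Cc3ccc(F)cc3)=[CH:7][N:1]12`, a new five-membered ring of N1, N2, C3, C8 and C7 shares both nitrogens with the old ring, C8-C7 is a double bond, and the formal charges are gone. Counted from the separated molecules: electronic energies, gas phase, geometries from B3LYP-D3(BJ)/def2-SVP throughout. This step's barrier is 4.4 kcal/mol at B3LYP-D3(BJ)/def2-SVP and 9.0 kcal/mol at B3LYP-D3(BJ)/def2-TZVP: it moves by +4.6 kcal/mol. The class's own record, 392 steps computed alike: a median move of +4.2 kcal/mol, eight of ten from +3.2 kcal/mol to +5.2 kcal/mol: this step lies inside that span. What carries over to a next step computed alike is the barrier at B3LYP-D3(BJ)/def2-SVP plus the class's median, with an allowance of 1.0 kcal/mol, as an estimate of the barrier at B3LYP-D3(BJ)/def2-TZVP: of the steps counted, eight of ten or more bear that out. If nothing is added, this step's barrier at B3LYP-D3(BJ)/def2-SVP is 4.6 kcal/mol off the one at B3LYP-D3(BJ)/def2-TZVP; with the median added the sum reads 8.6 kcal/mol and misses by 0.4 kcal/mol: within the allowance. This step belongs to the 392 steps counted.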